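For `C[C@H]([C@@H]1[C@H]2[C@H](C(=C(C(=O)O)N2C1=O)S[C@H]1C[C@@H](NC1)c1ccc(cc1)[C@H](N)C[CH:3]=[CH2:5])C)O.c1c(F)ccc(c1)[C:6]#[N+:7][O-:8]>>[CH2:5]1[C@H:3]([O:8][N:7]=[C:6]1c1ccc(cc1)F)C[C@@H](N)c1ccc([C@H]2C[C@H](SC3=C(C(=O)O)N4[C@H]([C@H]3C)[C@H](C4=O)[C@H](O)C)CN2)cc1` the forecaster thought that the bicyclic core, the pyrrolidine and the benzylic amine would be remote spectators, and that they would matter mainly through contacts with the polar nitrile oxide. In kind, the step is a cycloaddition of a nitrile oxide to a terminal alkene.

Reading the drawing, the alkene of the substrate joins C3 and C5. C5 is the methylene end, and C3 carries the chain to the carbon with the amine. In the fluorophenyl nitrile oxide, the aryl ring is bonded to C6, C6 to N7, and N7 to O8. C5-C6 and C3-O8 form. The product carries a new five-membered ring in which a nitrogen and an oxygen are neighbours.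

The forecaster expected some of those contacts to be partly given up at the transition state, and it reasoned that this would push the barrier slightly up. It reasoned that an alkene with only an alkyl group would have no strong electronic activation. It expected the para-fluorophenyl group to have little effect on the dipole. The forecaster thought that nitrile oxides would be reactive dipoles all the same. The forecaster judged that the strongly exothermic formation of the new sigma bonds would give an early transition state. It expected the main cost to be bending the linear dipole and beginning to pyramidalize the alkene carbons.

The forecaster reasoned that C5-C6 should be the shorter new bond at the transition state because the unhindered terminal carbon would meet the dipole carbon. It expected C3-O8 to stay longer since the substituted carbon would be more hindered and the oxygen end of the dipole would reach it later.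

A neural network potential named OrbMol v2 gave both geometries and energies. The potential approximates ωB97M-V/def2-TZVPD. A small network taught on similar steps at the potential's target DFT level corrected geometries and energies alike. Gas-phase electronic energy is meant, counted from the partners' complex.

For this step the calculation arrives at a barrier of 20.0 kcal/mol. The blind forecast of 15.0 kcal/mol for the barrier proved 5.0 kcal/mol too low. The step as a whole comes out with a -44.8 kcal/mol reaction energy from one end of the path to the other. The barrier is counted from a single arrangement and conformer of the partners, and a lower one may exist.

Next come the bonds themselves. GFN2-xTB provided both the charges and the Wiberg bond orders. In the drawn reactants C3 and C5 share a double bond and C6 and N7 a triple bond, and in the product these become a single bond and a double bond. N7 carries a formal plus charge and O8 a formal minus charge. The saddle point has a bond order of 1.70 for C5-C3 at the saddle, a bond order of 2.05 for C6-N7 and a bond order of 1.40 for N7-O8. The new bonds stand at a bond order of 0.26 for C5-C6 and a bond order of 0.17 for C3-O8.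

Now the distances. For scale, the calculation gives C5-C6 measuring 1.50 Å in the path's last minimum and C3-O8 measuring 1.45 Å at the path's end. The optimised geometry of the saddle point has C5-C6 measuring 2.19 Å at the saddle. The forecast of 2.22 Å for C5-C6 was 0.03 Å too long. For the other new bond, the same geometry has C3-O8 at 2.33 Å at the transition state. The guess of 2.42 Å for C3-O8 proved 0.09 Å too long.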